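Which bonds change in `CC(C)(C)[C:3]1=[CH:2][CH2:1][S:9](=O)(=O)[CH2:5]1>>CC(C)(C)[C:3]([CH:2]=[CH2:1])=[CH2:5].O=[S:9]=O`, and how high is the barrier of this step? The reactant `CC(C)(C)[C:3]1=[CH:2][CH2:1][S:9](=O)(=O)[CH2:5]1` is a five-membered ring of four carbon atoms and one sulfur atom, S9. A tert-butyl group sits on the ring carbon C3, which is joined by a double bond to C2, and C2 carries one hydrogen. S9 carries two doubly bonded oxygen atoms, and its two ring neighbours are the methylene carbons C1 and C5. As drawn, from left to right, this step is a cheletropic loss of sulfur dioxide from a 3-sulfolene to a diene. C5 is bonded to C3, the ring carbon with the tert-butyl group, and C1 is bonded to C2, the ring carbon with the hydrogen. The two bonds that break are C1-S9 and C5-S9. Both of them end at S9, so the sulfur atom departs from the ring with its two oxygen atoms and the ring opens. In the carbon chain that remains, C1-C2 rises to a double bond, C3-C5 rises to a double bond, and C2-C3 drops to a single bond. The step forms no bond between atoms that are unbonded in the reactant. What is new in `[CH2:1]=[CH:2][C:3](=[CH2:5])C(C)(C)C` is an open chain with a methylene end at C1 and another at C5, and C3 is now an inner carbon of that chain bearing the tert-butyl group and C5. S9 stands in `O=S=O`, bonded to nothing but its two oxygen atoms. On geometries from B3LYP-D3(BJ)/def2-SVP throughout: electronic energies in the gas phase, with barriers from the reactant at its lowest located minimum. This step's barrier is 20.9 kcal/mol at B3LYP-D3(BJ)/def2-SVP and 35.8 kcal/mol at ωB97M-V/def2-TZVP: it moves by +14.9 kcal/mol. Over 477 steps of the class, computed alike, that change has a median of +14.2 kcal/mol; its middle eight tenths run from +13.2 kcal/mol to +15.4 kcal/mol: this step lies inside that span. In eight of ten or more of these steps the class's median, added to the barrier at B3LYP-D3(BJ)/def2-SVP, gave the barrier at ωB97M-V/def2-TZVP to within 1.2 kcal/mol: on a next step of the class computed alike allow for that much. For this step too the sum came within the allowance: 35.1 kcal/mol, 0.7 kcal/mol from its barrier at ωB97M-V/def2-TZVP.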